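The bonds to account for are those of `N#CC[C:3]#[N+:9][S-:5].N#CC[N:6]=[CH2:1]>>N#CC[C:3]1=[N:9][S:5][N:6](CC#N)[CH2:1]1`. C3-C1 forms and S5-N6 forms, C1-N6 drops to a single bond, and C3-N9 goes from a triple to a double bond as drawn; no bond is drawn as breaking. The product `N#CCC1=NSN(CC#N)C1` holds a five-membered ring. The step drawn here, read from left to right, is a 1,3-dipolar cycloaddition of a nitrile sulfide to an imine. This way round is computed here as a rival to the other one; whether partners of these two kinds take it in an experiment is not said here.

That much the drawing settles. What it leaves open is a number: how high is the barrier, and what does the word barrier mean here? Which kind of energy is meant, and from which starting point is it counted?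

Before any number, the convention has to be fixed: the level is ωB97M-V/def2-TZVP//B3LYP-D3(BJ)/def2-SVP in the gas phase and the energies are given in electronic energy, unless something else is named; a barrier is counted from the separated molecules. The calculation finds a barrier in electronic energy above the separated molecules at ωB97M-V/def2-TZVP//B3LYP-D3(BJ)/def2-SVP in the gas phase that comes to 10.2 kcal/mol. Is a bare electronic energy all that has to be known? The zero-point energy is the next thing to ask for. Next in line comes a barrier in electronic energy with zero-point energy above the separated molecules at ωB97M-V/def2-TZVP//B3LYP-D3(BJ)/def2-SVP in the gas phase that comes to 11.4 kcal/mol. And what does the enthalpy say? The calculation reports a barrier in enthalpy above the separated molecules at ωB97M-V/def2-TZVP//B3LYP-D3(BJ)/def2-SVP in the gas phase that comes to 10.7 kcal/mol.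

The quantity that enters a rate constant is the difference between saddle point and reactants once heat and entropy at a given temperature are both in the reckoning. For this step the free-energy count gives a barrier in free energy (harmonic, 1 atm) above the separated molecules at ωB97M-V/def2-TZVP//B3LYP-D3(BJ)/def2-SVP in the gas phase that comes to 24.4 kcal/mol. Two choices hide inside that figure. The treatment of the low modes comes first, and it brings a barrier in free energy (low modes after Grimme, 1 atm) above the separated molecules at ωB97M-V/def2-TZVP//B3LYP-D3(BJ)/def2-SVP in the gas phase that comes to 25.0 kcal/mol. The standard state is the last question, and it brings a barrier in free energy (harmonic, 1 M) above the separated molecules at ωB97M-V/def2-TZVP//B3LYP-D3(BJ)/def2-SVP in the gas phase that comes to 22.5 kcal/mol. With both choices made, there remains a barrier in free energy (low modes after Grimme, 1 M) above the separated molecules at ωB97M-V/def2-TZVP//B3LYP-D3(BJ)/def2-SVP in the gas phase that comes to 23.1 kcal/mol.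

All of these count from the separated molecules. Yet the reactant end of the path is a minimum of its own, the complex of the two partners, so what does the count look like from there? From that zero the calculation has a barrier in electronic energy above the complex of the two partners at ωB97M-V/def2-TZVP//B3LYP-D3(BJ)/def2-SVP in the gas phase that comes to 19.7 kcal/mol. The same zero carries a barrier in free energy (harmonic, 1 atm) above the complex of the two partners at ωB97M-V/def2-TZVP//B3LYP-D3(BJ)/def2-SVP in the gas phase that comes to 23.3 kcal/mol. How far apart do the two zeros lie? Counted from the complex of the two partners the barrier in electronic energy at B3LYP-D3(BJ)/def2-SVP in the gas phase is 11.2 kcal/mol higher than counted from the separated molecules. The depth of the complex is no sharp number here: in a double-zeta basis close partners borrow each other's basis functions, and that lowers both the complex and the transition state by a few kcal/mol against the separated molecules.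

Where does the step lead once the saddle point is passed? The step shows a reaction energy in electronic energy between the minima at the two ends of the path at ωB97M-V/def2-TZVP//B3LYP-D3(BJ)/def2-SVP in the gas phase that comes to -34.4 kcal/mol. The step also shows a reaction energy in electronic energy between the minima at the two ends of the path at B3LYP-D3(BJ)/def2-SVP in the gas phase that comes to -24.1 kcal/mol.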